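What can be read off the drawing? In `[NH:4]=[NH+:2][NH-:7]` three nitrogens form a chain: N4 carries a double bond to the positively charged N2, and N7 carries the negative charge. In `[CH2:9]=[CH:3]OC` a methoxy group sits on C3, and C3 is doubly bonded to the methylene end C9. The new bonds are N4-C9 and N7-C3, and the product is a ring of five atoms. N4-N2 drops to a single bond, and so does C9-C3. The saddle point in question is the endo one.

How high should that saddle point lie? The forecaster reasoned that a chain made only of nitrogens would hold much energy and would need little distortion to react. The methoxy group should make the alkene a good partner, with its oxygen easing the charge expected at C3. The forecaster concluded that the barrier would lie under that of an unactivated alkene. On the overall energy, the forecaster reasoned that the new bonds and the neutralised charges should release much energy, and that the weak nitrogen-nitrogen single bonds and the ring should take some back.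

Which energy, and counted from where? What follows is electronic energy at ωB97M-V/def2-TZVP on geometries from B3LYP-D3(BJ)/def2-SVP in the gas phase wherever nothing else is named, with each barrier counted from the separated molecules. The calculation arrives at a barrier in electronic energy above the separated molecules at ωB97M-V/def2-TZVP//B3LYP-D3(BJ)/def2-SVP in the gas phase that comes to 17.4 kcal/mol. On the height of the climb, the blind forecast of 12.0 kcal/mol for the barrier in electronic energy above the separated molecules at ωB97M-V/def2-TZVP//B3LYP-D3(BJ)/def2-SVP in the gas phase lies 5.4 kcal/mol under the calculated value. And the energy of the whole step? It comes out as a reaction energy in electronic energy between the separate, relaxed molecules of the two sides at ωB97M-V/def2-TZVP//B3LYP-D3(BJ)/def2-SVP in the gas phase that comes to -38.3 kcal/mol. The blind forecast of -50.0 kcal/mol for the reaction energy in electronic energy between the separate, relaxed molecules of the two sides at ωB97M-V/def2-TZVP//B3LYP-D3(BJ)/def2-SVP in the gas phase lies 11.7 kcal/mol under the calculated value.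

Is bare electronic energy enough? Once vibrations enter, the calculation has a barrier in electronic energy with zero-point energy above the separated molecules at ωB97M-V/def2-TZVP//B3LYP-D3(BJ)/def2-SVP in the gas phase that comes to 18.7 kcal/mol. The enthalpy of activation is the enthalpy of the transition state minus that of the starting molecules, with zero-point and thermal energy included. Here that quantity is a barrier in enthalpy above the separated molecules at ωB97M-V/def2-TZVP//B3LYP-D3(BJ)/def2-SVP in the gas phase that comes to 17.8 kcal/mol. A free energy needs further choices, and the plain harmonic one yields a barrier in free energy (harmonic, 1 atm) above the separated molecules at ωB97M-V/def2-TZVP//B3LYP-D3(BJ)/def2-SVP in the gas phase that comes to 30.4 kcal/mol. What do the low modes do? Their treatment gives a barrier in free energy (low modes after Grimme, 1 atm) above the separated molecules at ωB97M-V/def2-TZVP//B3LYP-D3(BJ)/def2-SVP in the gas phase that comes to 30.5 kcal/mol. What does the standard state do? The harmonic figure becomes a barrier in free energy (harmonic, 1 M) above the separated molecules at ωB97M-V/def2-TZVP//B3LYP-D3(BJ)/def2-SVP in the gas phase that comes to 28.5 kcal/mol, and its companion is a barrier in free energy (low modes after Grimme, 1 M) above the separated molecules at ωB97M-V/def2-TZVP//B3LYP-D3(BJ)/def2-SVP in the gas phase that comes to 28.6 kcal/mol.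

One question remains: where does the count start? A second starting point yields a barrier in electronic energy above the complex of the two partners at ωB97M-V/def2-TZVP//B3LYP-D3(BJ)/def2-SVP in the gas phase that comes to 22.6 kcal/mol. The free-energy count from that start is a barrier in free energy (harmonic, 1 M) above the complex of the two partners at ωB97M-V/def2-TZVP//B3LYP-D3(BJ)/def2-SVP in the gas phase that comes to 26.8 kcal/mol. How far apart do the two zeros lie? Counted from the complex of the two partners the barrier in electronic energy at B3LYP-D3(BJ)/def2-SVP in the gas phase is 7.4 kcal/mol higher than counted from the separated molecules. The depth of the complex is no sharp number here: in a double-zeta basis close partners borrow each other's basis functions, and that lowers both the complex and the transition state by a few kcal/mol against the separated molecules.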